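`CC[c:1]1[n:6][n:4](CC)[c:3](=O)[o:8]1`

An ethyl group sits on C1. A second ethyl group sits on N4. C3 carries a carbonyl oxygen and stands between N4 and O8. C1 stands between N6 and O8, and N6 is bonded to N4. The ring has five atoms. Now I write the step down: `CC[c:1]1[n:6][n:4](CC)[c:3](=O)[o:8]1>>CC[C:1]#[N+:6][N-:4]CC.O=[C:3]=[O:8]`. The step drawn here, read from left to right, is a loss of carbon dioxide from a 1,3,4-oxadiazol-2(3H)-one to a nitrile imine.

I read the two sides. Two bonds break, C1-O8 and N4-C3. C3 and O8 leave with the carbonyl oxygen as carbon dioxide. C1, N6 and N4 stay joined and keep both ethyl groups.

What would a forecaster expect from the structures alone? The forecaster reasoned that N4-C3 would resist because it would carry amide-type delocalization. The forecaster reasoned that C1-O8 would break with help from the developing triple bond at C1-N6 and from the oxygen lone pair pushing into the forming carbon dioxide. It expected C1-O8 to lengthen first, with N4-C3 lagging. The forecaster judged that the step would be strongly uphill on the electronic surface. It argued that the barrier should sit above that energy. It expected a late transition state that would resemble the fragments more than the ring because the step would run uphill. It concluded that the path would run in a single smooth stage through one transition state.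

Now I follow the path myself. I want four things from it: how high, which bond goes first, where the transition state lies, how many stages. I fix the conventions. Unless something else is named, an energy here is an electronic energy at B3LYP-D3(BJ)/def2-SVP in the gas phase and a barrier is counted from the minimum at the reactant end of the path. The charges are IAO charges and the bond orders are of Wiberg's kind, in the IAO basis.

I look at C1-O8 and N4-C3. 1% of the way along the stretch of the path in which the bonds change, the electronic energy at B3LYP-D3(BJ)/def2-SVP in the gas phase lies 8.0 kcal/mol above the minimum at the reactant end of the path; C1-O8 measures 1.48 Å (bond order 0.97), N4-C3 measures 1.38 Å (1.12).

Which bond goes first, C1-O8 or N4-C3? The blind forecast that C1-O8 would change before N4-C3 along the path holds: along the path C1-O8 changes before N4-C3. C1-O8 is half changed at 26% of the stretch of the path in which the bonds change, and N4-C3 is half changed at 55% of that stretch.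

Where does the transition state lie? 54% of that stretch lies before the transition state. Again I check C1-O8 and N4-C3. 54% of the way along the stretch of the path in which the bonds change, the electronic energy at B3LYP-D3(BJ)/def2-SVP in the gas phase lies 54.0 kcal/mol above the minimum at the reactant end of the path; C1-O8 measures 2.52 Å (bond order 0.10), N4-C3 measures 1.67 Å (0.61). The blind forecast that the transition state would be late holds: judged by how far the bond changes have come at the transition state, 70% on average (under 40% early, over 60% late), the transition state is late; the per cent of the stretch says where it lies on the way, which is another measure.

Now the height of the climb. The calculation gives a barrier of 59.3 kcal/mol above the minimum at the reactant end of the path, in electronic energy at ωB97M-V/def2-TZVP//B3LYP-D3(BJ)/def2-SVP in the gas phase. Beside it stands a barrier of 54.0 kcal/mol above the minimum at the reactant end of the path, in electronic energy at B3LYP-D3(BJ)/def2-SVP in the gas phase. The blind forecast of 40.0 kcal/mol for the barrier in electronic energy above the minimum at the reactant end of the path at B3LYP-D3(BJ)/def2-SVP in the gas phase turned out 14.0 kcal/mol too low.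

How many stages does the path have? The blind forecast that the path would run in one stage holds: the path runs in one stage.

The path goes on beyond the point at 54% of the stretch of the path in which the bonds change: the energy there is still 10.6 kcal/mol above the minimum at the product end of the path. I finish with a reaction energy of 43.4 kcal/mol between the minima at the two ends of the path, in electronic energy at B3LYP-D3(BJ)/def2-SVP in the gas phase.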